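Exam question: trace the step `COC[NH2+:9][BH3-:8].COC[N:7]=[CH2:2]>>COC[NH:9][BH2:8].COC[NH:7][CH3:2]` bond by bond, from its reactant end to its product end.

Answer: the bonds to be made are H9-N7 and H8-C2, and the bonds to be broken are H9-N9 and B8-H8. Both hydrogens start on the same molecule, `COC[NH2+:9][BH3-:8]`, where H8 is bonded to boron B8 and H9 is bonded to nitrogen N9. As drawn, N9 and B8 are joined to each other, N9 bears a formal positive charge and B8 bears a formal negative charge. N9 also carries a chain of one carbon, one oxygen and a methyl group. The other molecule, `COC[N:7]=[CH2:2]`, has a double bond between N7 and C2, and N7 carries the same chain. This molecule bears no formal charge. H9 goes to N7 and H8 goes to C2, so C2-N7 drops to a single bond. On the right of the arrow, `COC[NH:9][BH2:8]` keeps N9 and B8 joined, both neutral as drawn, with one hydrogen left on N9. In `COC[NH:7][CH3:2]`, N7 bears the former H9 and C2 has become a methyl group that includes the former H8. As drawn, from left to right, this step is a transfer of two hydrogens from an amine borane to an imine.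

Unless something else is named, an energy here is an electronic energy at B3LYP-D3(BJ)/def2-SVP in the gas phase and a barrier is counted from the complex of the two partners. The bond orders are of Wiberg's kind, in the IAO basis and the charges are IAO charges.

Where does the transition state lie? The transition state is reached at 44% of the stretch of the path in which the bonds change. With H8 and H9 in view, once 44% of the stretch of the path in which the bonds change lies behind, the electronic energy at B3LYP-D3(BJ)/def2-SVP in the gas phase has come to 12.9 kcal/mol above the complex of the two partners; H9-N7 measures 1.46 Å (bond order 0.31), H8-C2 measures 1.45 Å (0.39), H9-N9 measures 1.17 Å (0.58), B8-H8 measures 1.36 Å (0.55). The calculation gives a barrier of 12.9 kcal/mol at B3LYP-D3(BJ)/def2-SVP in the gas phase, in electronic energy, above the complex of the two partners. Beside it stands a barrier of 18.1 kcal/mol at ωB97M-V/def2-TZVP//B3LYP-D3(BJ)/def2-SVP in the gas phase, in electronic energy, above the complex of the two partners.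

How do B8-H8 and H9-N9 compare at the transition state? At the transition state, H9-N9 is less advanced than B8-H8. And how do B8-H8 and H8-C2 compare there? B8-H8 and H8-C2 are about equally far along at the transition state. How far have the four bonds come at that place? Early or late is judged here by the bond orders: on average the four forming and breaking bonds have come 35% of their way at the transition state (early under 40%, late over 60%), which makes it early; the place on the way, in per cent of the stretch, is a second measure.

Do H9-N9 and H9-N7 change one after the other, or together? Along the path H9-N9 and H9-N7 change together. For H9, H9-N9 is half changed at 52% of the stretch of the path in which the bonds change, and H9-N7 is half changed at 52% of that stretch. The path has a single stage.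

Turning to H9-N9 and B8-H8 once again, once 96% of the stretch of the path in which the bonds change lies behind, the electronic energy at B3LYP-D3(BJ)/def2-SVP in the gas phase has come to 21.3 kcal/mol below the complex of the two partners; H9-N7 measures 1.02 Å (bond order 0.87), H8-C2 measures 1.11 Å (0.88), H9-N9 measures 2.05 Å (0.03), B8-H8 measures 1.93 Å (0.06). At 96% of that stretch the path is not yet at its end: the energy there lies 14.4 kcal/mol above the minimum at the product end of the path. The calculation assigns the step a -35.7 kcal/mol reaction energy at B3LYP-D3(BJ)/def2-SVP in the gas phase, in electronic energy, between the minima at the two ends of the path.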